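`C[C:6]1=[C:4](c2cccc([N+](=O)[O-])c2)[CH2:3][O:2][S@@:1](=O)[CH2:7]1>>C[C:6]([C:4](c1cccc([N+](=O)[O-])c1)=[CH2:3])=[CH2:7].O=[S:1]=[O:2]`

`CC(C)(C)O[C:4]1=[C:6](C)[CH2:7][S@@:1](=O)[O:2][CH2:3]1>>CC(C)(C)O[C:4]([C:6](C)=[CH2:7])=[CH2:3].O=[S:1]=[O:2]`

The two reactions drawn here belong to one class: read from left to right, each is a retro-hetero-Diels-Alder loss of sulfur dioxide from a sultine to a diene.

What stays the same in the 3-nitrophenyl member and the tert-butoxy member is the ring: S1, O2, C3, C4, C6 and C7 close a six-membered ring, with a double bond between C4 and C6. S1 carries a second oxygen outside the ring, and C6 carries a methyl group. C3 and C7 are methylene carbons, C3 bound to O2 and C7 bound to S1. Two bonds break in each reaction, C7-S1 and C3-O2, and no new bond joins atoms that were apart. C6-C4 drops to a single bond, while C7-C6 and C4-C3 each rise to a double bond. O2-S1 gains double-bond character. The one group that is changed stands on C4: a 3-nitrophenyl ring, attached through a ring carbon, in the 3-nitrophenyl member, and a tert-butoxy group, attached through its oxygen, in the tert-butoxy member. C4 belongs to neither bond that breaks; it is the direct neighbour of C3, which loses its bond to O2, and it is one end of both C6-C4 and C4-C3. Each reaction gives two products: sulfur dioxide, made of S1, O2 and the second oxygen, and a diene whose chain runs C3, C4, C6, C7.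

Each structure is optimised at B3LYP-D3(BJ)/def2-SVP, and the harmonic frequencies are computed on it at the same level; a barrier means, for both members, the height above the reactant at its lowest located minimum; the level and the medium stay the same throughout: B3LYP-D3(BJ)/def2-SVP, in the gas phase; which barrier is the lower is said only for gaps over 1.0 kcal/mol; a zero-point-corrected energy holds the electronic energy and the zero-point energy of the harmonic vibrations. Each member's transition state is the exo one; the endo paths are not compared here.

The 3-nitrophenyl member's barrier stands at 21.1 kcal/mol and the tert-butoxy member's at 22.6 kcal/mol in electronic energy; the 3-nitrophenyl member's is the lower by 1.5 kcal/mol.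

In the zero-point-corrected energy, the 3-nitrophenyl member has a barrier of 19.2 kcal/mol and the tert-butoxy member one of 20.8 kcal/mol; between the two lies a gap of 1.6 kcal/mol, the 3-nitrophenyl member being the lower.

Between electronic energy and the zero-point-corrected energy the two barriers move by -1.9 kcal/mol (the 3-nitrophenyl member) and -1.8 kcal/mol (the tert-butoxy member); the tert-butoxy member's barrier less the 3-nitrophenyl member's makes a gap of +1.5 kcal/mol before the change and of +1.6 kcal/mol after, a move of 0.1 kcal/mol.

Across 289 counted pairs of 249 reactions in this class, a gap moves by 0.1 kcal/mol in the median where a barrier moves by 1.7 kcal/mol (sizes alone), and by 0.2 kcal/mol or less in eight pairs of ten; of the 148 pairs whose gap is called in electronic energy, the order in the zero-point-corrected energy is the same in 146, the reverse in none and too close to call in 2; the count takes in this pair too.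

If a further pair of this class is in question, carry the gap over from electronic energy to the zero-point-corrected energy unchanged and allow 0.2 kcal/mol, which covers eight cases of ten; the barriers themselves move at least twice as far: 1.7 kcal/mol in the median against 0.1 kcal/mol; these numbers leave aside how near the harmonic treatment comes to the truth.

This pair's gap moves by 0.1 kcal/mol, within the allowance of 0.2 kcal/mol; the order of the two holds, with the 3-nitrophenyl member the lower in electronic energy as in the zero-point-corrected energy.

How often such an estimate holds was counted on some computed cases of the class; for further cases it may hold less often.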